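`FC(F)(F)[C:7]1=[C:1](c2cccnc2)[C@@H:6]2CC[C@H:8]1[C:3]2=[O:4]`

Start with what sits around the ketone. The carbonyl carbon C3 carries O4 and is held between two ring carbons, C6 and C8. C6 is bonded to C1, and C1 carries the pyridyl group. C8 is bonded to C7, and C7 carries the trifluoromethyl group. C1 and C7 share the double bond of the ring, and two methylene carbons link C6 and C8 on the other side. So each carbon joined to C3 has a different group two bonds away.

The step as drawn is `FC(F)(F)[C:7]1=[C:1](c2cccnc2)[C@@H:6]2CC[C@H:8]1[C:3]2=[O:4]>>[O+:4]#[C-:3].FC(F)(F)[C:7]1=[CH:8]CC[CH:6]=[C:1]1c1cccnc1`. The step drawn here, read from left to right, is a cheletropic loss of carbon monoxide from a cyclic ketone to a diene.

Comparing the two sides, C6-C3 and C8-C3 break, so two bonds go, and C3 leaves with O4 as carbon monoxide. C6-C1 rises to a double bond, C7-C8 rises to a double bond, C3-O4 rises to a triple bond, and C1-C7 drops to a single bond. The pyridyl group stays on C1 and the trifluoromethyl group stays on C7.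

What would a chemist expect from these structures with no calculation at hand? The forecaster reasoned that the electrons of the two bonds on C3 would flow into the pi system across C1 and C7. It concluded that the loss would be a single concerted event with one transition state and no intermediate. It expected a large driving force from the formation of so stable a diatomic and of a conjugated diene. The new diene should also conjugate with the pyridyl ring on C1. The forecaster concluded that such a fragmentation should have an early transition state.

The two bonds on C3 were not expected to behave alike. The forecaster mistakenly argued that the pyridyl ring on C1 could delocalize the electron density and radical-like character developing on C6; C1 would be the middle carbon of an allyl unit, so these could spread to C7 but not into the pyridyl ring. On that mistaken premise, it reasoned that the trifluoromethyl group on C7 would offer no comparable help at C8. The forecaster concluded that C6-C3 would run ahead of C8-C3 within the one stage. The forecaster thought that ketones bridged in this way would lose carbon monoxide readily under mild heating. It judged that the aryl-bearing alkene should if anything help.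

Now follow the molecule along the path from the ketone end. To put numbers on it, note that energies are given in electronic energy at B3LYP-D3(BJ)/def2-SVP in the gas phase, unless something else is named, and a barrier is counted from the minimum at the reactant end of the path. The bond orders are of Wiberg's kind, in the IAO basis. The things to watch from here on are the lengths of the two bonds on the bridge carbon and how much bonding each still has.

On the way up, at the bridge carbon C3, 27% into the stretch of the path in which the bonds change, the electronic energy at B3LYP-D3(BJ)/def2-SVP in the gas phase stands at 26.5 kcal/mol above the minimum at the reactant end of the path; C6-C3 is 1.84 Å long (bond order 0.69), C8-C3 is 1.89 Å long (0.66).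

The next place to stop is the top of the path. Where does it lie? The transition state lies at 49% of the stretch of the path in which the bonds change. And what do the two bonds on the bridge carbon look like up there? 50% into the stretch of the path in which the bonds change, the electronic energy at B3LYP-D3(BJ)/def2-SVP in the gas phase stands at 35.1 kcal/mol above the minimum at the reactant end of the path; C6-C3 is 2.10 Å long (bond order 0.39), C8-C3 is 2.13 Å long (0.37). The blind forecast that the transition state would be early does not hold: judged by how far the bond changes have come, the transition state is central.

How high is that top? The climb comes out as a barrier of 35.1 kcal/mol in electronic energy above the minimum at the reactant end of the path at B3LYP-D3(BJ)/def2-SVP in the gas phase. Beside it stands a barrier of 37.8 kcal/mol in electronic energy above the minimum at the reactant end of the path at ωB97M-V/def2-TZVP//B3LYP-D3(BJ)/def2-SVP in the gas phase. For the height of the climb, the blind forecast of 17.0 kcal/mol for the barrier in electronic energy above the minimum at the reactant end of the path at B3LYP-D3(BJ)/def2-SVP in the gas phase was 18.1 kcal/mol too low.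

Do the two bonds on the bridge carbon go one after the other? C6-C3 is half changed at 45% of the stretch of the path in which the bonds change, and C8-C3 is half changed at 44% of that stretch. At the transition state, C8-C3 and C6-C3 are about equally far along. On the sequence of the two cleavages, the blind forecast that C6-C3 would change before C8-C3 along the path does not hold: along the path C8-C3 and C6-C3 change together. As for the shape of the whole path, the forecast that the path would run in one stage holds: the path has a single stage.

On the far side of the top, with the same two bonds in view, 98% into the stretch of the path in which the bonds change, the electronic energy at B3LYP-D3(BJ)/def2-SVP in the gas phase stands at 19.9 kcal/mol above the minimum at the reactant end of the path; C6-C3 is 2.62 Å long (bond order 0.06), C8-C3 is 2.64 Å long (0.05). At 98% of that stretch the path is not yet at its end: the energy there lies 11.9 kcal/mol above the minimum at the product end of the path. The calculation gives a reaction energy of 8.0 kcal/mol in electronic energy between the minima at the two ends of the path at B3LYP-D3(BJ)/def2-SVP in the gas phase. In electronic energy at this level, the forecast of a large driving force does not hold: the step between those minima is uphill.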